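Bonds to make and break in `CC(=O)O/[CH:4]=[CH:8]\[CH:6]=[CH2:5].O=C[CH:2]=[CH2:9]>>CC(=O)O[C@@H:4]1[CH:8]=[CH:6][CH2:5][CH2:9][C@@H:2]1C=O`: C5-C9 and C4-C2 have to form, and nothing is drawn as breaking outright. As drawn, from left to right, this step is a Diels-Alder reaction. The diene is `[CH2:5]=[CH:6]/[CH:8]=[CH:4]\OC(C)=O`, a chain of four carbons, C4, C8, C6 and C5, with its double bonds at C8-C4 and C5-C6. C5 is a bare methylene end. C4 carries one hydrogen and the acetoxy group through its oxygen, and that oxygen is drawn cis to C6 across C8-C4. The dienophile is `[CH2:9]=[CH:2]C=O`: C9 is its methylene end, and C2 carries one hydrogen and the formyl group. C8-C4, C5-C6 and C9-C2 each drop to a single bond, and C6-C8 rises to a double bond. New in `CC(=O)O[C@@H:4]1[CH:8]=[CH:6][CH2:5][CH2:9][C@@H:2]1C=O` is a six-membered carbon ring closed by the two new bonds, with C4 bearing the acetoxy group and C2 the formyl group as neighbouring stereocentres. The saddle point in question is exo, with formyl as the reference group on the dienophile, and s-cis; its reacting atoms form a ring of six atoms. The two barriers are taken from the separated molecules; one level serves throughout, B3LYP-D3(BJ)/def2-SVP, for geometries and harmonic frequencies too; free energies are for ideal gases at 1 atm each, 298.15 K; in this class two molecules meet at the saddle point. To reach a free energy of activation the electronic barrier is corrected for zero-point energy, for thermal enthalpy and, through minus the temperature times its change, for entropy. In free energy the barrier of this step reads 25.7 kcal/mol, in electronic energy 9.7 kcal/mol: they differ by the correction, +16.0 kcal/mol. +14.9 kcal/mol is the entropy term by itself: where two molecules moved and turned freely, one unit does so at the saddle point, and the rest has become vibration. +15.0 kcal/mol is the median correction over 3,917 of the class's steps, and +14.2 kcal/mol to +15.8 kcal/mol holds four in five of them; the step told here lies over that range. For a further step of the class: its electronic barrier plus 15.0 kcal/mol, margin 0.8 kcal/mol: enough in at least four of five counted steps. On this step the rule predicts 24.7 kcal/mol, the calculation finds 25.7 kcal/mol, 1.0 kcal/mol away, outside the margin. B3LYP-D3(BJ)/def2-SVP puts this step's electronic barrier too low: on the same geometries ωB97M-V/def2-TZVP gives 18.3 kcal/mol.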